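`N#C[C@H:1]1[C:7](=O)[CH:8]=[C:5]1c1ccco1`

The reactant is built on a four-membered ring. Its C1 carries a cyano group, C7 a carbonyl oxygen, C5 a furan ring and C8 a hydrogen. The reaction as drawn is `N#C[C@H:1]1[C:7](=O)[CH:8]=[C:5]1c1ccco1>>N#C/[CH:1]=[C:5](/c1ccco1)[CH:8]=[C:7]=O`. The step drawn here, read from left to right, is an electrocyclic ring opening of a cyclobutenone to a vinylketene. C7-C1 breaks, C7-C8 rises to a double bond, C5-C1 rises to a double bond and C8-C5 drops to a single bond.

The forecaster reasoned that the cyano group on C1 would stabilise the transition state and weaken C7-C1. The forecaster assumed that the furan ring on C5 would stay conjugated and would add nothing notable to the barrier. The carbonyl at C7 should ease the opening, since the ketene fragment would form along the path. The forecaster reasoned that reaching a partly broken bond in the four-membered ring would still cost energy. For the overall energy, the forecaster expected the opening of the four-membered ring to be the main driving force. That gain should be partly offset by the ketene, expected to be a weaker pi system than a ketone, and by the loss of the conjugated enone. The forecaster reasoned that conjugation from the cyano group to the ketene, mistakenly traced through the furan ring when it in fact runs through the C5-C1 double bond, would tip the balance toward the open form. The open form was therefore expected to lie below the ring.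

For the numbers, the level is ωB97M-V/def2-TZVP//B3LYP-D3(BJ)/def2-SVP in the gas phase and the energies are given in electronic energy, unless something else is named; a barrier is counted from the minimum at the reactant end of the path. The calculation finds a barrier in electronic energy above the minimum at the reactant end of the path at ωB97M-V/def2-TZVP//B3LYP-D3(BJ)/def2-SVP in the gas phase that comes to 23.5 kcal/mol. The blind forecast of 27.0 kcal/mol for the barrier in electronic energy above the minimum at the reactant end of the path at ωB97M-V/def2-TZVP//B3LYP-D3(BJ)/def2-SVP in the gas phase lies 3.5 kcal/mol over the calculated value.

Zero-point energy enters next, and the step then shows a barrier in electronic energy with zero-point energy above the minimum at the reactant end of the path at ωB97M-V/def2-TZVP//B3LYP-D3(BJ)/def2-SVP in the gas phase that comes to 22.0 kcal/mol. The enthalpy of activation is the difference in enthalpy between the transition state and the reactant minimum, with zero-point and thermal energy added to the electronic energy. On that scale the step has a barrier in enthalpy above the minimum at the reactant end of the path at ωB97M-V/def2-TZVP//B3LYP-D3(BJ)/def2-SVP in the gas phase that comes to 22.1 kcal/mol. Free energy brings a barrier in free energy (harmonic, 1 atm) above the minimum at the reactant end of the path at ωB97M-V/def2-TZVP//B3LYP-D3(BJ)/def2-SVP in the gas phase that comes to 22.1 kcal/mol. Treating the low modes after Grimme gives a barrier in free energy (low modes after Grimme, 1 atm) above the minimum at the reactant end of the path at ωB97M-V/def2-TZVP//B3LYP-D3(BJ)/def2-SVP in the gas phase that comes to 22.0 kcal/mol. The standard state comes last: the harmonic treatment has a barrier in free energy (harmonic, 1 M) above the minimum at the reactant end of the path at ωB97M-V/def2-TZVP//B3LYP-D3(BJ)/def2-SVP in the gas phase that comes to 22.1 kcal/mol, and the low-mode treatment has a barrier in free energy (low modes after Grimme, 1 M) above the minimum at the reactant end of the path at ωB97M-V/def2-TZVP//B3LYP-D3(BJ)/def2-SVP in the gas phase that comes to 22.0 kcal/mol.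

Turning to other levels on the same geometries, the barrier in electronic energy above the minimum at the reactant end of the path in the gas phase, always with the saddle point and the minima on both sides as optimised at B3LYP-D3(BJ)/def2-SVP, comes to 20.7 kcal/mol at B3LYP-D3(BJ)/def2-SVP, 23.7 kcal/mol at PBE0-D3(BJ)/def2-SVP, 24.6 kcal/mol at ωB97X-D/6-311+G(d,p) and 23.5 kcal/mol at ωB97M-V/def2-TZVP. The geometry's own level serves as the reference for two further comparisons. Set against B3LYP-D3(BJ)/def2-SVP, PBE0-D3(BJ)/def2-SVP//B3LYP-D3(BJ)/def2-SVP raises the barrier, counted from the minimum at the reactant end of the path, by 3.0 kcal/mol, both in electronic energy in the gas phase. Set against B3LYP-D3(BJ)/def2-SVP, ωB97X-D/6-311+G(d,p)//B3LYP-D3(BJ)/def2-SVP raises the barrier, counted from the minimum at the reactant end of the path, by 3.9 kcal/mol, both in electronic energy in the gas phase.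

The open product comes with a reaction energy of -7.0 kcal/mol in electronic energy between the minima at the two ends of the path at B3LYP-D3(BJ)/def2-SVP in the gas phase. The same step shows a reaction energy of -4.6 kcal/mol in electronic energy between the minima at the two ends of the path at ωB97M-V/def2-TZVP//B3LYP-D3(BJ)/def2-SVP in the gas phase. The blind forecast of -4.0 kcal/mol for the reaction energy in electronic energy between the minima at the two ends of the path at ωB97M-V/def2-TZVP//B3LYP-D3(BJ)/def2-SVP in the gas phase lies 0.6 kcal/mol over the calculated value and counts as a hit.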